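How high is the barrier of the step `C[C:8]#[N+:7][S-:2].C/[CH:5]=[N:3]/C>>C[C:8]1=[N:7][S:2][N:3](C)[C@H:5]1C`, and how far does that number differ from level to level on one set of structures?

C8 carries a methyl group and is bonded to N7, which bears the terminal S2; N7 has a formal positive charge and S2 a formal negative charge. In the other molecule, C5 carries a methyl group and a hydrogen, N3 carries a methyl group, and the two atoms are joined by a double bond. Two bonds form, C8-C5 and S2-N3, and they close a ring of five atoms: C8, N7, S2, N3 and C5. C5-N3 drops to a single bond, and C8-N7 is drawn triple on the left and double in the product.

As drawn, from left to right, this step is a 1,3-dipolar cycloaddition of a nitrile sulfide to an imine. This way round is computed here as a rival to the other one; whether partners of these two kinds take it in an experiment is not said here.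

The saddle point and the minima on both sides were optimised at B3LYP-D3(BJ)/def2-SVP in the gas phase; every other level is a single point on those structures. What barrier does each level give? How far does each number stand from that of the geometry's own level?

Unless something else is named, an energy here is an electronic energy at B3LYP-D3(BJ)/def2-SVP in the gas phase, and a barrier is counted from the separated molecules. The reference for everything below is a 13.3 kcal/mol barrier in electronic energy above the separated molecules at B3LYP-D3(BJ)/def2-SVP in the gas phase. Changing the basis set alone, a single point on those structures yields a 14.1 kcal/mol barrier in electronic energy above the separated molecules at B3LYP-D3(BJ)/6-31G(d)//B3LYP-D3(BJ)/def2-SVP in the gas phase. A further basis set brings a 16.1 kcal/mol barrier in electronic energy above the separated molecules at B3LYP-D3(BJ)/def2-TZVP//B3LYP-D3(BJ)/def2-SVP in the gas phase. Two levels remain, each again a single point. One of them yields a 19.1 kcal/mol barrier in electronic energy above the separated molecules at M06-2X/6-311+G(d,p)//B3LYP-D3(BJ)/def2-SVP in the gas phase. The other comes to a 17.8 kcal/mol barrier in electronic energy above the separated molecules at ωB97X-D/def2-SVP//B3LYP-D3(BJ)/def2-SVP in the gas phase.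

How does the product stand against the separated reactants? The geometry's own level gives a reaction energy in electronic energy between the separate, relaxed molecules of the two sides at B3LYP-D3(BJ)/def2-SVP in the gas phase that comes to -26.4 kcal/mol. Next in that order stands a reaction energy in electronic energy between the separate, relaxed molecules of the two sides at B3LYP-D3(BJ)/6-31G(d)//B3LYP-D3(BJ)/def2-SVP in the gas phase that comes to -26.1 kcal/mol. Then comes a reaction energy in electronic energy between the separate, relaxed molecules of the two sides at B3LYP-D3(BJ)/def2-TZVP//B3LYP-D3(BJ)/def2-SVP in the gas phase that comes to -24.7 kcal/mol. The fourth value is a reaction energy in electronic energy between the separate, relaxed molecules of the two sides at M06-2X/6-311+G(d,p)//B3LYP-D3(BJ)/def2-SVP in the gas phase that comes to -29.3 kcal/mol. The last of the five is a reaction energy in electronic energy between the separate, relaxed molecules of the two sides at ωB97X-D/def2-SVP//B3LYP-D3(BJ)/def2-SVP in the gas phase that comes to -32.0 kcal/mol.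

Now the barriers again, each set against the reference. For the first single point, going from B3LYP-D3(BJ)/def2-SVP to B3LYP-D3(BJ)/6-31G(d)//B3LYP-D3(BJ)/def2-SVP, in electronic energy in the gas phase, moves the barrier, counted from the separated molecules, by 0.8 kcal/mol, which counts as about the same. For the second, going from B3LYP-D3(BJ)/def2-SVP to B3LYP-D3(BJ)/def2-TZVP//B3LYP-D3(BJ)/def2-SVP, in electronic energy in the gas phase, raises the barrier, counted from the separated molecules, by 2.8 kcal/mol. Of the two remaining levels, going from B3LYP-D3(BJ)/def2-SVP to M06-2X/6-311+G(d,p)//B3LYP-D3(BJ)/def2-SVP, in electronic energy in the gas phase, raises the barrier, counted from the separated molecules, by 5.8 kcal/mol. Finally, going from B3LYP-D3(BJ)/def2-SVP to ωB97X-D/def2-SVP//B3LYP-D3(BJ)/def2-SVP, in electronic energy in the gas phase, raises the barrier, counted from the separated molecules, by 4.5 kcal/mol.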